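How far along its path does the saddle point of this step lie, and where does that place the step among others of its class?

The labelled reactant `C[C@@H:7]1[C:8](=[O:9])[CH2:4][CH:6]=[C:5]1c1cccc(C(F)(F)F)c1` carries a methyl group and one hydrogen on C7, and C7 is a stereocentre as drawn. C5 carries an aryl group, a phenyl ring with a trifluoromethyl group in the meta position to the ring's point of attachment. C6, next to C5, carries one hydrogen, and C5 and C6 share the double bond of the ring. C4 is a methylene group between C6 and C8. C8 is the carbonyl carbon: it carries no hydrogen, is double-bonded to O9, and has C7 and C4 as its two carbon neighbours. The methyl-bearing C7 is therefore joined to the carbonyl carbon on one side and to the aryl-bearing C5 on the other. The ketone's ring has five members.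

The reaction as drawn is `C[C@@H:7]1[C:8](=[O:9])[CH2:4][CH:6]=[C:5]1c1cccc(C(F)(F)F)c1>>C/[CH:7]=[C:5](\c1cccc(C(F)(F)F)c1)[CH:6]=[CH2:4].[C-:8]#[O+:9]`.

As drawn, from left to right, this step is a cheletropic loss of carbon monoxide from a cyclic ketone to a diene.

The account of the step runs through the bonds of that ring. Two bonds break, C7-C8 and C4-C8, and these are the two bonds that tie the carbonyl carbon to its carbon neighbours. C8 and O9 then stand alone as carbon monoxide, `[C-:8]#[O+:9]`, drawn with a triple bond, a formal negative charge on C8 and a formal positive charge on O9. C8-O9 is thus a double bond in the ketone and a triple bond in the small product. C7-C5 rises to a double bond. C6-C4 rises to a double bond. C5-C6, the double bond of the reactant, drops to a single bond. The four carbons C7, C5, C6 and C4 remain joined as an open chain, the diene `[CH2:4]=[CH:6]/[C:5](=[CH:7]/C)c1cccc(C(F)(F)F)c1`. In that diene, C7 keeps its methyl group and its hydrogen and is a stereocentre no longer, C5 keeps the aryl group, C6 keeps its hydrogen, and C4 is a methylene end.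

A bond's progress is the share made of its change in Wiberg bond order from end to end of the path; the energies, electronic, in the gas phase, at B3LYP-D3(BJ)/def2-SVP, count from the minimum at the reactant end of the path. 53.5 kcal/mol up to the saddle point, +29.4 kcal/mol from end to end of the path. At the saddle point C7-C8 measures 2.11 Å (bond order 0.41) and C4-C8 measures 2.13 Å (bond order 0.40). There the two breaking bonds have come 58% of their way on the mean; in its class, 333 steps computed alike, the median is 58% and eight of ten lie between 56% and 60%: this step lies inside that span. Of these steps the half with a reaction energy of +28.4 kcal/mol or under has its saddle points at a median of 57%, the other half at 58%: within a point of each other: in this class the two halves do not part; this step is of the more uphill half. Three classes computed alike, in the order of their median reaction energies, each with that median and with the median of how far the bonds have come at its saddle points: an epoxidation of an alkene by a peracid (the Prilezhaev reaction), 120 steps: -52.6 kcal/mol, 28%; a transfer of two hydrogens from formic acid to a carbonyl group, drawn as one step, 66 steps: -17.7 kcal/mol, 42%; this step's class, 333 steps: +28.4 kcal/mol, 58%. On a next step of this step's class allow for 2 points to either side of the class's median: eight of ten or more of its steps lie within that.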